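`CS[C:2](=[S:9])[O:1][c:5]1cccc(-c2ccc(F)cc2)c1`

Make C5-S9, break C5-O1; the step as drawn is `CS[C:2](=[S:9])[O:1][c:5]1cccc(-c2ccc(F)cc2)c1>>CS[C:2]([S:9][c:5]1cccc(-c2ccc(F)cc2)c1)=[O:1]`.

The step drawn here, read from left to right, is a 1,3 shift of an aryl group from oxygen to sulfur in O-aryl thiono compounds.

Left side. The reactant is a single neutral molecule built round C2, a thiocarbonyl carbon with three partners: S9 by a double bond, O1 by a single bond, and the sulfur of a methylthio group by a single bond. O1 has two single bonds, one to C2 and one to C5. S9 has C2 as its sole partner. C5 is a carbon of a benzene ring, and its two ring neighbours each carry a hydrogen. Meta to C5 on that ring stands the second aryl group, a phenyl ring with fluorine para to the link between the two rings.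

Right side. The product is an isomer of the reactant, again a single neutral molecule. C2 is now a carbonyl carbon, with the methylthio sulfur as one of its three partners. O1-C2 rises to a double bond and C2-S9 drops to a single bond. O1 is now a terminal oxygen with C2 as its sole partner. S9 has two single bonds, one to C2 and the new one to C5. C5 is now a ring carbon bonded to sulfur, and the C5-O1 bond is gone.

Both levels are run on one set of geometries, from B3LYP-D3(BJ)/def2-SVP; all energies are electronic energies in the gas phase; reaction energies are differences between the reactant and the product, each at its lowest located minimum.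

The reaction energy of this step is -13.9 kcal/mol at B3LYP-D3(BJ)/def2-SVP, -16.1 kcal/mol at B3LYP-D3(BJ)/def2-TZVP; the shift is -2.2 kcal/mol.

Among the 253 steps counted for this class, the median shift is -2.4 kcal/mol and eight of ten fall between -2.9 kcal/mol and -2.2 kcal/mol; this step, one of those counted, lies at the upper end of that span.

For a further step in this class, take 2.4 kcal/mol off its reaction energy at B3LYP-D3(BJ)/def2-SVP to estimate the one at B3LYP-D3(BJ)/def2-TZVP, with a margin of 0.5 kcal/mol (how far that span reaches from its median); the margin is on the shift between the two levels alone, not on how accurate either level is.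

For this step the rule yields -13.9 kcal/mol less 2.4 kcal/mol, that is -16.3 kcal/mol, where B3LYP-D3(BJ)/def2-TZVP gives -16.1 kcal/mol, 0.2 kcal/mol away, inside the margin; the rule aside, 2.2 kcal/mol separates the value at B3LYP-D3(BJ)/def2-SVP from the value at B3LYP-D3(BJ)/def2-TZVP.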